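Start with what the drawing shows. In `C1CC1[CH2:3]/[CH:7]=[CH:4]\[CH:6]=[CH2:5]` the carbon C3 carries a three-membered carbon ring, the hydrogen H3, and the chain C7, C4, C6, C5. C7 and C4 are joined by a double bond, C6 and C5 by another, and C5 is a terminal methylene end. In `C1CC1/[CH:3]=[CH:7]/[CH:4]=[CH:6]\[CH3:5]` the former H3 sits on C5, which has turned into a methyl group. So H3-C3 breaks and H3-C5 forms. C3-C7 rises to a double bond and C4-C6 rises to a double bond, while C7-C4 drops to a single bond and C6-C5 drops to a single bond. The small ring is drawn the same on both sides, now next to a double bond.

What has to be fixed before any height is quoted? A convention: unless something else is named, an energy here is an electronic energy at B3LYP-D3(BJ)/def2-SVP in the gas phase, and a barrier is counted from the reactant at its lowest located minimum. The saddle point and both minima were optimised at B3LYP-D3(BJ)/def2-SVP; every other level named below is a single point on those geometries.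

How high is the saddle point at the geometry's own level? The answer is a barrier of 33.7 kcal/mol in electronic energy above the reactant at its lowest located minimum at B3LYP-D3(BJ)/def2-SVP in the gas phase. And where does the product lie? The two sides are separated by a reaction energy of -5.1 kcal/mol in electronic energy between the separate, relaxed molecules of the two sides at B3LYP-D3(BJ)/def2-SVP in the gas phase.

How far does the number depend on the level that is named with it? Take B3LYP/6-31G(d) to begin with. On the same geometries the calculation yields a barrier of 36.1 kcal/mol in electronic energy above the reactant at its lowest located minimum at B3LYP/6-31G(d)//B3LYP-D3(BJ)/def2-SVP in the gas phase, and going from B3LYP-D3(BJ)/def2-SVP to B3LYP/6-31G(d)//B3LYP-D3(BJ)/def2-SVP, in electronic energy in the gas phase, raises the barrier, counted from the reactant at its lowest located minimum, by 2.4 kcal/mol. Next comes M06-2X/6-31G(d), which has a barrier of 36.8 kcal/mol in electronic energy above the reactant at its lowest located minimum at M06-2X/6-31G(d)//B3LYP-D3(BJ)/def2-SVP in the gas phase. Against the starting value, going from B3LYP-D3(BJ)/def2-SVP to M06-2X/6-31G(d)//B3LYP-D3(BJ)/def2-SVP, in electronic energy in the gas phase, raises the barrier, counted from the reactant at its lowest located minimum, by 3.1 kcal/mol.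

What of PBE0-D3(BJ)/def2-SVP and PBE0-D3(BJ)/def2-TZVP? For the former, the result is a barrier of 31.8 kcal/mol in electronic energy above the reactant at its lowest located minimum at PBE0-D3(BJ)/def2-SVP//B3LYP-D3(BJ)/def2-SVP in the gas phase; going from B3LYP-D3(BJ)/def2-SVP to PBE0-D3(BJ)/def2-SVP//B3LYP-D3(BJ)/def2-SVP, in electronic energy in the gas phase, lowers the barrier, counted from the reactant at its lowest located minimum, by 1.9 kcal/mol. For the latter, going from B3LYP-D3(BJ)/def2-SVP to PBE0-D3(BJ)/def2-TZVP//B3LYP-D3(BJ)/def2-SVP, in electronic energy in the gas phase, moves the barrier, counted from the reactant at its lowest located minimum, by 0.9 kcal/mol, which counts as about the same.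

One level remains. Here the saddle point stands at a barrier of 37.1 kcal/mol in electronic energy above the reactant at its lowest located minimum at ωB97X-D/def2-TZVP//B3LYP-D3(BJ)/def2-SVP in the gas phase, and going from B3LYP-D3(BJ)/def2-SVP to ωB97X-D/def2-TZVP//B3LYP-D3(BJ)/def2-SVP, in electronic energy in the gas phase, raises the barrier, counted from the reactant at its lowest located minimum, by 3.4 kcal/mol.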